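Only the drawn structures, the bonds that change, the level, the medium and the question lay before the forecaster; every number of the calculation stayed hidden. The step is drawn as `C[C:9]1=[C:6](c2ccccc2F)[CH2:5]S[CH2:7]1>>C[c:9]1[c:6](-c2ccccc2F)[cH:5]s[cH:7]1.[H][H]`. As drawn, from left to right, this step is a loss of dihydrogen from a five-membered ring (a 1,4-elimination across the ring). The ring of `C[C:9]1=[C:6](c2ccccc2F)[CH2:5]S[CH2:7]1` holds five atoms: sulfur, C5, C6, C9 and C7. Sulfur is joined to C5 and to C7, and each of these two methylene carbons gives up one hydrogen and keeps the other. C6 and C9 share the ring double bond; C6 carries the fluorophenyl group and C9 the methyl group. Three bonds are drawn as changing: H5-C5 breaks, C7-H7 breaks and H5-H7 forms. The organic product is `C[c:9]1[cH:7]s[cH:5][c:6]1-c1ccccc1F`, which has the same five ring atoms, and the other product is `[H][H]`. In the product ring, C5-C6 and C9-C7 gain double-bond character, while C6-C9 loses some.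

From these structures the forecaster pictured H7 and H5 leaving together with nothing attacking from outside. The two hydrogens would have to approach each other across the sulfur side of the ring. The forecaster reasoned that two strong carbon-hydrogen bonds would be largely broken at the transition state, while the new hydrogen-hydrogen bond would be only partially made. The forecaster judged that cost to be great, and the barrier was expected to reflect it. The substituents should have only a mild influence, since they would stand on the double-bond carbons and away from the carbons losing hydrogen. The aryl group on C6 should conjugate with the forming ring system and slightly stabilise the electrons developing near C5. The forecaster concluded that H5-C5 would be a little more stretched than C7-H7. The methyl group on C9 should give weaker help of the same kind at C7. With broken and formed bonds in balance, the transition state should lie centrally along the path.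

The height of the climb is the first thing to settle. What follows is electronic energy at ωB97M-V/def2-TZVP on geometries from B3LYP-D3(BJ)/def2-SVP in the gas phase, with each barrier counted from the minimum at the reactant end of the path, wherever nothing else is named. The calculation gives a 63.5 kcal/mol barrier above the minimum at the reactant end of the path, in electronic energy at ωB97M-V/def2-TZVP//B3LYP-D3(BJ)/def2-SVP in the gas phase. The blind forecast of 52.0 kcal/mol for the barrier in electronic energy above the minimum at the reactant end of the path at ωB97M-V/def2-TZVP//B3LYP-D3(BJ)/def2-SVP in the gas phase turned out 11.5 kcal/mol too low. For the step as a whole there is a reaction energy that comes to 16.1 kcal/mol between the minima at the two ends of the path, in electronic energy at ωB97M-V/def2-TZVP//B3LYP-D3(BJ)/def2-SVP in the gas phase.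

Next comes the geometry of the saddle point, which has a single imaginary frequency of 1502i cm-1. Of the stretching of the three forming and breaking bonds in the imaginary mode, H5-H7 makes up 48%. Of the stretching of the three forming and breaking bonds in the imaginary mode, H5-C5 makes up 26%, and of the stretching of the three forming and breaking bonds in the imaginary mode, C7-H7 makes up 27%. On the aryl side of the ring, the computed structures have an H5-C5 distance of 1.10 Å at the reactant end of the path and an H5-C5 distance of 1.53 Å at the transition state. The forecast of 1.51 Å for H5-C5 turned out 0.02 Å too short, which counts as a hit. On the methyl side they have a C7-H7 distance of 1.10 Å at the reactant end of the path and a C7-H7 distance of 1.55 Å at the transition state. The forecast of 1.48 Å for C7-H7 turned out 0.07 Å too short, which counts as a hit. H5-C5 at the transition state, 1.53 Å, and C7-H7, 1.55 Å, are about the same. Between the two departing hydrogens the optimised structures show an H5-H7 distance of 1.03 Å at the transition state and an H5-H7 distance of 0.76 Å at the product end of the path.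

What of the electrons in these bonds? Charges are IAO charges and bond orders are Wiberg bond orders in the IAO basis, at B3LYP-D3(BJ)/def2-SVP. The transition state has a bond order of 0.45 for H5-C5 at the transition state, a bond order of 0.44 for C7-H7 and a bond order of 0.45 for H5-H7. Inside the ring it has a bond order of 1.24 for C5-C6, a bond order of 1.26 for C9-C7 and a bond order of 1.51 for C6-C9. The two departing hydrogens begin with 0.15 e on H5 at the reactant end of the path and 0.14 e on H7. At the transition state they carry 0.01 e on H5 at the transition state and 0.01 e on H7. The two carbons that hold them begin with -0.31 e on C5 at the reactant end of the path and -0.32 e on C7. At the transition state these carbons carry -0.27 e on C5 at the transition state and -0.28 e on C7.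

How far has each bond come at the saddle point? H5-C5 has covered 52% of the way to its product bond order, and C7-H7 has covered 53% of the way to its product bond order. At the transition state, C7-H7 and H5-C5 are about equally far along. For the new bond, H5-H7 has covered 45% of the way to its product bond order at the transition state. Along the path C7-H7 and H5-C5 change together, and along the path the bonds change in one stage. On average the three forming and breaking bonds stand at 50% of their change in bond order at the transition state, and the calculation has a synchronicity of 0.95 at the transition state. The blind forecast that the transition state would be central holds: the transition state is central.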